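Start with what sits on the reacting atoms, as drawn: `C[C:1](C)=[C:7]=O.C[Si](C)(C)[C:3]#[CH:9]>>C[Si](C)(C)[C:3]1=[CH:9][C:7](=O)[C:1]1(C)C`. The step drawn here, read from left to right, is a [2+2] cycloaddition of a ketene with an alkyne to a cyclobutenone. The ketene `C[C:1](C)=[C:7]=O` carries two methyl groups on C1, and C1 is double-bonded to C7, which bears the oxygen. The alkyne `[CH:9]#[C:3][Si](C)(C)C` has a trimethylsilyl group on C3 and one hydrogen on C9, with a triple bond between these two carbons. The product side holds one molecule, `C[C:1]1(C)[C:7](=O)[CH:9]=[C:3]1[Si](C)(C)C`, with a ring of four carbons, and every atom of both reactants is in it. Two new bonds join the partners: C1-C3 forms, linking the carbon with the two methyl groups to the carbon with the silicon, and C7-C9 forms, linking the carbon with the oxygen to the carbon with the hydrogen. C1-C7 drops to a single bond. C3-C9, triple in the alkyne, is a double bond in the ring. C1 now has four carbon neighbours: its two methyl groups, C3 and C7. The two methyl groups and the trimethylsilyl group sit on adjacent ring carbons, C1 and C3, while the ketone carbon C7 is bonded to C9, which has the hydrogen. Each reaction energy is taken between the separate, relaxed molecules of the two sides; one set of geometries, optimised at B3LYP-D3(BJ)/def2-SVP, serves both levels; all energies are electronic energies in the gas phase. For this step the calculation gives a reaction energy of -32.9 kcal/mol at M06-2X/def2-TZVP and of -36.6 kcal/mol at ωB97M-V/def2-TZVP, a shift of -3.7 kcal/mol. Among the 76 steps counted for this class, the shift has a median of -3.7 kcal/mol, eight of ten from -4.7 kcal/mol to -2.7 kcal/mol; among those counted, this step lies inside that span. For a further step in this class, the reaction energy at ωB97M-V/def2-TZVP is estimated as the one at M06-2X/def2-TZVP less 3.7 kcal/mol, allowing 1.0 kcal/mol, as far as that span reaches from the median; such a margin covers the move from one level to the other and says nothing of the error left at the second. On this step -32.9 kcal/mol less 3.7 kcal/mol gives -36.6 kcal/mol, which is the value computed at ωB97M-V/def2-TZVP to the tenth.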